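At the reactant end of the path, before any bond has started to change, the two partners still have the structures on the left of this scheme: `[CH:3]#[N+:9][CH2-:5].C[C:2]#[C:7]c1ccc(F)cc1>>C[C:2]1=[C:7](c2ccc(F)cc2)[CH2:5][N:9]=[CH:3]1`. As drawn, from left to right, this step is a 1,3-dipolar cycloaddition of a nitrile ylide to an alkyne.

The nitrile ylide is a chain of three atoms. C3 carries one hydrogen and is triple-bonded to N9. N9 carries the formal positive charge and is single-bonded to C5. C5 is a methylene end with two hydrogens and the formal negative charge. Both carbon ends of this chain bear hydrogen alone, and the chain has no other substituent. The alkyne has two different ends. C2 carries a methyl group. C7 carries a fluorophenyl ring, with the fluorine drawn on the ring carbon opposite the one bonded to C7. Neither alkyne carbon bears a hydrogen.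

Now read across the arrow. C3-C2 is a new bond, and it joins the hydrogen-bearing end of the chain to the methyl-bearing alkyne carbon. C5-C7 is a new bond, and it joins the methylene end to the aryl-bearing alkyne carbon. Two bonds form in the same step, and nothing breaks. C2-C7, a triple bond on the left, is a double bond on the right, with the methyl group still on C2 and the fluorophenyl ring still on C7. N9 stays bonded to C5 and ends up double-bonded to C3, and the formal charges of the left side are gone on the right. The product is a neutral five-membered ring, which runs from C2 through C7, C5, N9 and C3 and back to C2. The methyl group and the fluorophenyl ring stand on neighbouring ring carbons, joined by the double bond. C5 keeps its two hydrogens and C3 keeps its one. The ring holds two double bonds, one between carbons and one between carbon and nitrogen, with C5 as its one saturated atom.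

Energies are electronic, at B3LYP-D3(BJ)/def2-SVP in the gas phase, counted from the complex of the two partners; how far a bond has come means the share made of its change in Wiberg bond order between the path's two ends. This step's barrier is 13.3 kcal/mol and its reaction energy -84.7 kcal/mol. At the saddle point C3-C2 measures 2.35 Å (bond order 0.25) and C5-C7 measures 2.51 Å (bond order 0.19). On the mean the two forming bonds have come 20% of their way at the saddle point; the 94 steps of its class computed alike show a median of 18%, eight of ten between 15% and 20%: this step lies at the upper edge of that span, within a point of its end. Up to a reaction energy of -88.7 kcal/mol, their median, these steps make up the more downhill half, with saddle points at a median of 17%; the other half at 19%: in this class the bonds have come less far at the saddle points of the more downhill steps; this step is of the less downhill half. Three classes, computed alike and ordered by their median reaction energies, each with that median and, behind it, the median of how far the bonds have come at its saddle points: this step's own class, 94 steps: -88.7 kcal/mol, 18%; 132 steps of the kind a Chapman rearrangement: -18.7 kcal/mol, 46%; 125 steps of the kind an uncatalysed transfer of two hydrogens from an alcohol to a carbonyl group: +6.0 kcal/mol, 51%. Within 3 points of the median of this step's class: there lie eight of ten or more of its steps, and so much a next step of the class has to allow for; less far the more downhill that next step is.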